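What shape does the saddle point take in `C[O:1][C:2]Cl.C[SiH:3](C)c1cccc(F)c1>>C[O:1][C@@H:2](Cl)[Si:3](C)(C)c1cccc(F)c1`, where one carbon has to end up bonded to both the silicon and the hydrogen of the other molecule?

As drawn, from left to right, this step is an insertion of a singlet carbene into the Si-H bond of a hydrosilane. Partner A is `C[O:1][C:2]Cl`, which bears O1 and C2, and partner B is `C[SiH:3](C)c1cccc(F)c1`, which bears Si3 and H3.

Start with the drawing. C2 carries two substituents, the methoxy oxygen O1 and a chlorine atom. Si3 carries two methyl groups, a phenyl ring with a fluorine atom on it, and H3. On the right, C2 holds four substituents: O1, chlorine, Si3 and the former H3. Two bonds form, C2-Si3 and C2-H3, and one breaks, Si3-H3.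

How long are these three bonds at the crest of the path? The optimised saddle point, with a single imaginary frequency of 295i cm-1, has lengths of 2.15 Å for C2-Si3 and 1.77 Å for C2-H3 and 1.58 Å for Si3-H3 at the transition state. For comparison, the path begins from Si3-H3 at 1.50 Å at the reactant end of the path and ends with C2-Si3 at 1.92 Å at the product end of the path and C2-H3 at 1.10 Å.

Which of the three bonds carries the motion across the crest? C2-H3 makes up 70% of the stretching of the three forming and breaking bonds in the imaginary mode, and C2-Si3 makes up 22% of the stretching of the three forming and breaking bonds in the imaginary mode. Si3-H3 makes up 8% of the stretching of the three forming and breaking bonds in the imaginary mode.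

How far has each bond travelled between its two ends? Bond orders can answer that. Charges are IAO charges and bond orders are Wiberg bond orders in the IAO basis, at B3LYP-D3(BJ)/def2-SVP. C2-Si3 has covered 55% of the way to its product bond order at the transition state, and C2-H3 has covered 33% of the way to its product bond order. Si3-H3 has covered 37% of the way to its product bond order. At the transition state, C2-H3 is less advanced than C2-Si3, and C2-Si3 is further along than Si3-H3 at the transition state. Si3-H3 and C2-H3 are about equally far along at the transition state.

Where does the saddle point lie between the two ends? The three forming and breaking bonds have made 42% of their change in bond order on average at the transition state, and this is a central transition state. Does the path pause anywhere on the way? The path runs in one stage.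

Which partner gives up electrons as these bonds change? Partner B has given up 0.08 e of charge at the transition state, and partner A has taken up 0.08 e of charge at the transition state. And the frontier orbitals? The gap from the HOMO of partner B to the LUMO of partner A at B3LYP-D3(BJ)/def2-SVP, 5.2 eV, is smaller than the gap from the HOMO of partner A to the LUMO of partner B at B3LYP-D3(BJ)/def2-SVP, 5.8 eV.

Now the height of the pass. Unless something else is named, an energy here is an electronic energy at ωB97M-V/def2-TZVP on geometries from B3LYP-D3(BJ)/def2-SVP in the gas phase and a barrier is counted from the complex of the two partners. In the calculation, this step has a barrier that comes to 11.6 kcal/mol above the complex of the two partners, in electronic energy at ωB97M-V/def2-TZVP//B3LYP-D3(BJ)/def2-SVP in the gas phase.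

What does it take to bend each partner into shape? The electronic distortion energy of partner A at B3LYP-D3(BJ)/def2-SVP in the gas phase, 3.4 kcal/mol, is smaller than that of partner B, 9.9 kcal/mol. The 3.4 kcal/mol of electronic energy to distort partner A, the 9.9 kcal/mol of electronic energy to distort partner B and the electronic interaction energy of -8.5 kcal/mol between them add up to the barrier of 4.8 kcal/mol in electronic energy above the separated molecules at B3LYP-D3(BJ)/def2-SVP in the gas phase.

Where does the step end, once C2 holds all four substituents? The path closes with a reaction energy of -59.3 kcal/mol between the minima at the two ends of the path, in electronic energy at ωB97M-V/def2-TZVP//B3LYP-D3(BJ)/def2-SVP in the gas phase.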